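`[Cu:2]<-1([B:4]2OC(C)(C(C)(C)O2)C)(<-[C:3]2N(C=CN2C(C)C)C(C)C)<-[CH2:5]=[CH:1]1Cn1ncc2n(c(CC)nc2C)c1=O>>[Cu:2]([C@@H:1](Cn1ncc2n(c1=O)c(nc2C)CC)[CH2:5][B:4]1OC(C)(C)C(O1)(C)C)<-[C:3]1N(C=CN1C(C)C)C(C)C`

By the drawing, C5-B4 forms, and Cu2-B4 and Cu2-C5 break. The step is the shift of a boryl group from copper to the end carbon of a bound alkene. At the start Cu2 carries a diisopropyl imidazolylidene carbene. The carbene carbon C3 sits between the ring nitrogens of that ligand. The neural network potential OrbMol v2 gave both energies and geometries; OrbMol v2 imitates ωB97M-V/def2-TZVPD, and a small network taught at this level on like steps corrected geometries and energies alike. All three points were calculated as singlets.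

Two further partners share the metal. Boron B4 carries Cu2 and the oxygens of a five-membered pinacol ester ring, whose carbon backbone bears methyl groups. The alkene C1-C5 sits on Cu2 through both of its carbons. C5 is the terminal methylene, and C1 carries a methylene link to a ring nitrogen of a fused bicycle, in which a six-membered triazinone shares an edge with a five-membered imidazole bearing ethyl and methyl groups. In the end form as drawn, C1 is a stereocentre bonded to Cu2, the carbene remains on the metal, and the boron ring and the fused bicycle pass through unchanged. The direction of addition was set by the drawing and not chosen by the calculation, and the direction that puts Cu2 on C5 is not part of this account. No other reactive group of the molecule was tried.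

The drawing leaves several matters open. Does B4 leave Cu2 early or late on the path? Does Cu2 let go of C5 before the saddle point or after it? What becomes of the alkene link C1-C5, and does the hold of the carbene on Cu2 alter along the way? How high is the barrier, and how far down does the final form lie?

The account follows the path from before the step, through the saddle point, to after the step. Cu2-B4 runs from 2.04 Å before the step to 2.06 Å at the saddle. Cu2-C5 moves from 2.00 Å before the step to 1.98 Å in the transition structure and to 2.96 Å after the step. No length is given for C5-B4 in the transition state, where the method is less sure. After the step C5-B4 comes to 1.56 Å. C1-C5 runs from 1.39 Å through 1.48 Å at the saddle to 1.55 Å. Cu2-C1 comes to 2.01 Å at the saddle point, against 2.07 Å before the step and 1.96 Å after the step. Cu2-C3 moves from 1.96 Å before the step to 1.91 Å in the transition state and to 1.93 Å after the step.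

Barriers are counted from the starting form, as gas-phase electronic energy. This step has an activation barrier of 10.3 kcal/mol. A single starting conformer stands behind the barrier. Counted from the start, the final form is 25.5 kcal/mol lower. The final form faces 35.8 kcal/mol for the reverse step. Only this step of the cycle was computed.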